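`C[C:5]1=[C:7](Cc2ccccc2)[CH2:3]C[CH2:4]1`

Study notes, ring dehydrogenation. What sits where: C5 carries a methyl group, C7 carries a benzyl group, and the ring double bond joins these two carbons. C3 is the ring neighbour of C7 and holds H3. C4 is the ring neighbour of C5 and holds H4. One unlabelled methylene links C3 and C4, which closes the five-membered ring.

The step as drawn: `C[C:5]1=[C:7](Cc2ccccc2)[CH2:3]C[CH2:4]1>>C[C:5]1=[CH:4]C[CH:3]=[C:7]1Cc1ccccc1.[H][H]`.

The step drawn here, read from left to right, is a loss of dihydrogen from a five-membered ring (a 1,4-elimination across the ring).

So H3-C3 and C4-H4 break and H3-H4 forms. Going by the drawing, C3-C7 and C5-C4 each rise to a double bond, and C7-C5 drops to a single bond.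

From these structures one would expect the whole change to run in one stage, with a single transition state and no intermediate. The forecaster reasoned that the electrons would move around a closed array of atoms including both leaving hydrogens. It reasoned that the methyl and benzyl groups should create no strong bias between the two ends. The forecaster judged C3 and C4 to be ring methylenes of the same kind, so the two carbon-hydrogen cleavages should advance in step. The forecaster argued that two strong carbon-hydrogen bonds would have to break with H3-H4 only partly made at the saddle. It reasoned that the new conjugation in the diene would repay only part of that cost, and that this balance should set the barrier. Because the step should cost energy overall, the forecaster expected a late transition state, with the saddle lying toward the product side.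

Now along the path. Unless something else is named, barriers are counted from the minimum at the reactant end of the path and given in electronic energy, in the gas phase, at B3LYP-D3(BJ)/def2-SVP. Bond orders are Wiberg bond orders in the IAO basis and charges are IAO charges.

Three bonds to watch, H3-H4, H3-C3 and C4-H4: at 2% of the stretch of the path in which the bonds change, the electronic energy at B3LYP-D3(BJ)/def2-SVP in the gas phase is 25.7 kcal/mol above the minimum at the reactant end of the path, with H3-H4 at 1.63 Å (bond order 0.03), H3-C3 at 1.18 Å (0.88), C4-H4 at 1.17 Å (0.88).

Where does the transition state lie? The transition state comes at 40% of the stretch of the path in which the bonds change. The blind forecast that the transition state would be late does not hold: judged by how far the bond changes have come at the transition state, 54% on average (under 40% early, over 60% late), the transition state is central; the per cent of the stretch says where it lies on the way, which is another measure. The blind forecast that the path would run in one stage holds: the path runs in one stage.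

How high is that saddle? The climb comes out as a barrier of 64.6 kcal/mol at ωB97M-V/def2-TZVP//B3LYP-D3(BJ)/def2-SVP in the gas phase, in electronic energy, above the minimum at the reactant end of the path. The path's own number is a barrier of 60.9 kcal/mol at B3LYP-D3(BJ)/def2-SVP in the gas phase, in electronic energy, above the minimum at the reactant end of the path. The blind forecast of 68.0 kcal/mol for the barrier in electronic energy above the minimum at the reactant end of the path at B3LYP-D3(BJ)/def2-SVP in the gas phase was 7.1 kcal/mol too high.

Do H3-C3 and C4-H4 move in step? Along the path H3-C3 and C4-H4 change together. On the timing of the bond changes, the blind forecast that the two bonds would change together along the path is left without a verdict here.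

Then H3-H4, H3-C3 and C4-H4 once more: at 92% of the stretch of the path in which the bonds change, the electronic energy at B3LYP-D3(BJ)/def2-SVP in the gas phase is 44.3 kcal/mol above the minimum at the reactant end of the path, with H3-H4 at 0.77 Å (bond order 0.91), H3-C3 at 2.10 Å (0.05), C4-H4 at 2.09 Å (0.06).

From the point at 92% of that stretch the energy has 13.7 kcal/mol yet to fall to the minimum at the product end of the path. The calculation gives a 30.6 kcal/mol reaction energy at B3LYP-D3(BJ)/def2-SVP in the gas phase, in electronic energy, between the minima at the two ends of the path.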